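Start with the groups at the reacting atoms in `CC[C:2]#[N+:9][S-:5].CC(C)(C)[C:7]#[CH:8]>>CC[c:2]1[n:9][s:5][cH:8][c:7]1C(C)(C)C`. The step drawn here, read from left to right, is a 1,3-dipolar cycloaddition of a nitrile sulfide to an alkyne. On the left you have `CC[C:2]#[N+:9][S-:5]`, a chain that runs from C2 through N9 to S5. What sits on C2? An ethyl group. N9 carries a formal plus charge, S5 carries a formal minus charge, and S5 is bonded to N9 alone. Now turn to the partner, `[CH:8]#[C:7]C(C)(C)C`. Which groups sit on its triple bond? C7 bears a tert-butyl group, and C8 bears one hydrogen. Which bonds must form? Two: C2-C7 and S5-C8. What becomes of the two triple bonds? C2-N9 and C7-C8 are each drawn triple on the left, and each is a ring bond in the product, `CC[c:2]1[n:9][s:5][cH:8][c:7]1C(C)(C)C`. That product is a five-membered ring, with C2, N9, S5, C8 and C7 in that order. Where do you find the groups now? The ethyl group on C2 and the tert-butyl group on C7 stand on neighbouring ring atoms, and the hydrogen on C8 stands next to S5.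

The geometries are those optimised in the gas phase, and a solvent model enters by single-point energies on them; barriers are heights above the separated molecules; the barriers told here are electronic energies, all at B3LYP-D3(BJ)/def2-SVP. This step has a barrier of 11.5 kcal/mol in the gas phase and one of 15.3 kcal/mol in a conductor-like polarizable continuum model of acetonitrile, and the shift is +3.8 kcal/mol. With 413 steps of this class counted, this change of medium moves the barrier by +2.5 kcal/mol in the median; +1.9 kcal/mol to +3.8 kcal/mol covers eight of ten steps; this step, itself counted, lies at the upper edge of that span. As for a further step of this class, the barrier in the gas phase plus 2.5 kcal/mol serves as the estimate of the one in the conductor-like model of acetonitrile; the margin that goes with the estimate is 1.3 kcal/mol (so far does the span reach from its median); the margin is on the shift alone, not on how true the continuum model is; with 1.3 kcal/mol of margin on 2.5 kcal/mol, eight cases of ten share the sign of the shift, while its size runs from +1.9 kcal/mol to +3.8 kcal/mol. Taking this step as the case, 11.5 kcal/mol plus 2.5 kcal/mol is 14.0 kcal/mol; computed in the conductor-like model of acetonitrile, the barrier is 15.3 kcal/mol, and that leaves 1.3 kcal/mol, inside the margin; had nothing been added, 3.8 kcal/mol would lie between the two.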